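How far along its path from reactant to product does the saddle point of this step lie, how does that go with the reaction energy, and where does the step stand among its like?

The reaction as drawn is `C[C:6](=O)[O:9]/[C:8](C)=[CH:2]\[C:3](c1ccoc1)=[O:5]>>C[C:6](=O)[O:5]/[C:3](c1ccoc1)=[CH:2]\[C:8](C)=[O:9]`, and the answer begins with the groups on and next to the reacting atoms. C6 is the carbonyl carbon of an acetyl group: it bears a methyl group and a doubly bonded oxygen, and in the reactant its third bond runs to O9. O9 links that acetyl group to C8, which bears a methyl group and stands in a carbon-carbon double bond to C2. C2 bears one hydrogen and joins C8 to C3. C3 is a ketone carbon, doubly bonded to O5, and it bears a furan ring. That ring has five ring atoms, one of them oxygen, and it is joined through a ring carbon with no bond to the ring oxygen.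

The step drawn here, read from left to right, is a 1,5-shift of an acyl group between the two oxygens of an enol ester of a 1,3-dicarbonyl compound.

The chain O9, C8, C2, C3, O5 has five atoms, and the acetyl group sits on one end of it in the reactant and on the other end in the product. In this step the new bond O5-C6 forms and O9-C6 breaks, and C6 is the atom that changes partners. C3-C2 rises to a double bond, and C8-O9 rises to a double bond. C2-C8 drops to a single bond, and O5-C3 drops to a single bond. The methyl group and the doubly bonded oxygen stay on C6, the methyl group stays on C8, the furan ring stays on C3, and the hydrogen stays on C2. The two oxygens exchange roles: O9 is the ester oxygen of the reactant and the ketone oxygen of the product, and O5 is the ketone oxygen of the reactant and the ester oxygen of the product. The product is again an enol ester, now with its ester oxygen on the carbon that bears the furan ring, and the carbon that bears the methyl group is now the ketone carbon.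

Counted from the minimum at the reactant end of the path, the energies are electronic, at B3LYP-D3(BJ)/def2-SVP in the gas phase; how far a bond has come is measured by the share made of its change in Wiberg bond order from end to end of the path.

11.8 kcal/mol is the barrier, -0.4 kcal/mol the reaction energy.

At the saddle point O5-C6 measures 1.74 Å (bond order 0.48) and O9-C6 measures 1.74 Å (bond order 0.48).

There the two forming and breaking bonds have come 50% of their way on the mean; in its class, 73 steps computed alike, the median is 50% and eight of ten lie between 49% and 51%: this step lies at that median.

Halved at the median of their reaction energies, +0.3 kcal/mol, these steps show a median of 50% at the saddle points of the half with the lower reaction energies and of 51% in the other half: within a point of each other: in this class the two halves do not part; this step is of the half with the lower reaction energies.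

Beside two other classes computed alike, from the most downhill on, each with its median reaction energy and the median of how far the bonds have come at its saddle points: 205 steps of the kind a 1,3-dipolar cycloaddition of a nitrile sulfide to an alkyne: -75.4 kcal/mol, 18%; 142 steps of the kind a loss of carbon dioxide from a beta-lactone ([2+2] cycloreversion to an alkene): -14.7 kcal/mol, 59%; this step's own class, 73 steps: +0.3 kcal/mol, 50%.

A next step of this step's class has one point to allow for around the class's median: eight of ten or more of its steps keep within that.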